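Notes to self on what "the barrier" means for one cycloaddition, `CC(C)[C:9]#[N+:6][O-:2].C1[CH:8]=[CH:3]1>>CC(C)[C:9]1=[N:6][O:2][C@H:3]2C[C@@H:8]12`.

Start from the drawings. In `CC(C)[C:9]#[N+:6][O-:2]` the reacting carbon C9 carries an isopropyl group on one side and is tied to N6 on the other, and N6 bears the oxide oxygen O2. In `C1[CH:8]=[CH:3]1` the two alkene carbons C8 and C3 each carry one hydrogen, and both are joined to the same methylene carbon in a three-membered ring. C9-C8 forms and O2-C3 forms, so a new ring closes onto the small one, which stays in `CC(C)[C:9]1=[N:6][O:2][C@H:3]2C[C@@H:8]12`. C8-C3 drops to a single bond, and C9-N6 drops from a triple to a double bond. At the transition state the reacting atoms form a ring of five atoms.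

Before any number, the view from the structures alone. The forecaster mistakenly took the alkene carbons of the small ring, which are angle-strained but planar, to be already bent away from planarity, and so reasoned that reaching the geometry of addition should cost little. It reasoned that this alkene is a high-energy partner whose frontier orbitals should suit the dipole. The forecaster thought that the isopropyl group on C9 would push the barrier back up slightly. For the reaction energy, the forecaster argued that two sigma bonds replacing two pi bonds should already release much energy. It reasoned that saturating the double bond of the small ring would release further energy, while the fused product should keep some of it.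

Convention for these notes: what follows is electronic energy at ωB97M-V/def2-TZVP on geometries from B3LYP-D3(BJ)/def2-SVP in the gas phase wherever nothing else is named, with each barrier counted from the separated molecules. For the climb to the saddle point the calculation finds a 9.1 kcal/mol barrier in electronic energy above the separated molecules at ωB97M-V/def2-TZVP//B3LYP-D3(BJ)/def2-SVP in the gas phase. On that height, the blind forecast of 6.0 kcal/mol for the barrier in electronic energy above the separated molecules at ωB97M-V/def2-TZVP//B3LYP-D3(BJ)/def2-SVP in the gas phase lies 3.1 kcal/mol under the calculated value. The blind forecast of -68.0 kcal/mol for the reaction energy in electronic energy between the separate, relaxed molecules of the two sides at ωB97M-V/def2-TZVP//B3LYP-D3(BJ)/def2-SVP in the gas phase lies 6.7 kcal/mol over the calculated value.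

Now the same saddle point in the other kinds of energy, one after the next. With the vibrations' lowest level included, going from electronic energy to electronic energy with zero-point energy at B3LYP-D3(BJ)/def2-SVP in the gas phase moves the barrier, counted from the separated molecules, by 0.9 kcal/mol, which counts as about the same. The thermal step comes next: going from electronic energy to enthalpy at B3LYP-D3(BJ)/def2-SVP in the gas phase moves the barrier, counted from the separated molecules, by 0.3 kcal/mol, which counts as about the same. For the free energy, going from electronic energy to free energy (harmonic, 1 atm) at B3LYP-D3(BJ)/def2-SVP in the gas phase raises the barrier, counted from the separated molecules, by 12.5 kcal/mol. The computed value there is a 21.6 kcal/mol barrier in free energy (harmonic, 1 atm) above the separated molecules at ωB97M-V/def2-TZVP//B3LYP-D3(BJ)/def2-SVP in the gas phase. Treating the low modes differently yields a 21.9 kcal/mol barrier in free energy (low modes after Grimme, 1 atm) above the separated molecules at ωB97M-V/def2-TZVP//B3LYP-D3(BJ)/def2-SVP in the gas phase.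

Last, the standard state. The standard state of a free energy for dissolved species is a fixed reference concentration of each species, where the gas convention uses a fixed reference pressure. With the harmonic treatment this convention leads to a 19.8 kcal/mol barrier in free energy (harmonic, 1 M) above the separated molecules at ωB97M-V/def2-TZVP//B3LYP-D3(BJ)/def2-SVP in the gas phase. With both changes made, the number I will quote is a 20.0 kcal/mol barrier in free energy (low modes after Grimme, 1 M) above the separated molecules at ωB97M-V/def2-TZVP//B3LYP-D3(BJ)/def2-SVP in the gas phase.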